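We begin with the first thing the forecaster thought about, the drawing itself. Here it is on the board: `FC(F)[CH2:9][OH:6].Fc1c(F)c(F)c([C:3](C(F)F)=[O:8])c(F)c1F>>FC(F)[CH:9]=[O:6].Fc1c(F)c(F)c([C@H:3](C(F)F)[OH:8])c(F)c1F`. As drawn, from left to right, this step is an uncatalysed transfer of two hydrogens from an alcohol to a carbonyl group. Partner A is `[OH:6][CH2:9]C(F)F`, which bears C9, H6, O6 and H9, and partner B is `[O:8]=[C:3](c1c(F)c(F)c(F)c(F)c1F)C(F)F`, which bears C3 and O8.

Let us read the drawing slowly. In partner A, H6 sits on O6 and H9 sits on C9, and C9 also carries a difluoromethyl group. In partner B, C3 carries a pentafluorophenyl ring and a difluoromethyl group, and O8 is its carbonyl oxygen. On the product side, the former H6 stands on O8 and the former H9 stands on C3. So H9-C9 and O6-H6 break, while H9-C3 and H6-O8 form. C9-O6 rises to a double bond and C3-O8 drops to a single bond.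

The forecaster pictured a single cyclic arrangement of H6, O6, C9, H9, C3 and O8. H6 should cross as a proton from O6 to O8, and H9 should cross as a hydride from C9 to C3. The forecaster reasoned that the pentafluorophenyl ring and the difluoromethyl group on C3 should both withdraw electrons strongly. It reasoned that C3 should therefore take up a hydride readily. The forecaster thought that O8 should stay basic enough to accept the proton. It reasoned that the difluoromethyl group next to C9 should pull electron density out of the bond that must release the hydride. It thought that the same group should make H6 more acidic, which should help the proton half and do little for the hydride half. The forecaster concluded that the barrier should lie beneath that of an unactivated alcohol and aldehyde pair. It still expected a real climb because two bonds must break and two must form in one ring.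

For the geometry, the forecaster reasoned that proton transfer between two oxygens should be easy. It expected H6-O8 to be short at the transition state and H9-C3 to be longer. It reasoned that a C3 so electron poor should not need the hydride to travel far. It concluded that the two half-transfers should roughly balance, and that the transition state should stand in the middle of the path.

Now we open the calculation and go bond by bond. The optimised structure has an H9-C3 distance of 1.36 Å at the transition state, and the forecast of 1.40 Å for H9-C3 proved 0.04 Å too long, which counts as a hit. Across the two oxygens, the structure has an H6-O8 distance of 1.18 Å, and the forecast of 1.20 Å for H6-O8 proved 0.02 Å too long, which counts as a hit. For comparison we write an H9-C3 distance of 1.10 Å at the product end of the path and an H6-O8 distance of 0.97 Å beside them. The two bonds that break start from an H9-C9 distance of 1.11 Å at the reactant end of the path and an O6-H6 distance of 0.97 Å. We set an H9-C9 distance of 1.36 Å at the transition state and an O6-H6 distance of 1.19 Å next to those.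

Lengths alone leave us wanting a second measure. For that, by bond order is meant the Wiberg bond order in the IAO basis, by charge the IAO charge, at B3LYP-D3(BJ)/def2-SVP. The bond order of H9-C3 at the transition state, 0.45, and that of H6-O8, 0.44, are about the same. The bond order of H9-C9 at the transition state, 0.46, and that of O6-H6, 0.42, are about the same. The two carbon-oxygen bonds show a C9-O6 bond order of 1.34 at the transition state and a C3-O8 bond order of 1.30.

How far have the four bonds come? The four forming and breaking bonds have made 51% of their change in bond order on average. The calculation adds a synchronicity of 0.98 at the transition state. Along the path H6-O8 and H9-C3 change together, and along the path O6-H6 and H9-C9 change together. The path runs in one stage. The blind forecast that the transition state would be central holds: this is a central transition state.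

We look at the frontier orbitals of the partners as well. The board gets the HOMO of partner A at -7.9 eV at B3LYP-D3(BJ)/def2-SVP and the LUMO of partner B at -2.8 eV at B3LYP-D3(BJ)/def2-SVP. The gap from the HOMO of partner B to the LUMO of partner A at B3LYP-D3(BJ)/def2-SVP, 9.1 eV, is larger than the gap from the HOMO of partner A to the LUMO of partner B at B3LYP-D3(BJ)/def2-SVP, 5.2 eV. As for the charge, partner A has given up 0.22 e of charge at the transition state, and partner B has taken up 0.22 e of charge at the transition state.

That leaves the energies, and we fix our terms for them. In what comes next, here the level is ωB97M-V/def2-TZVP//B3LYP-D3(BJ)/def2-SVP in the gas phase, energies are told in enthalpy and a barrier is measured from the separated molecules, save where something else is named. What does each partner pay? The electronic distortion energy of partner A at B3LYP-D3(BJ)/def2-SVP in the gas phase, 49.7 kcal/mol, is larger than that of partner B, 17.5 kcal/mol. The 49.7 kcal/mol of electronic energy to distort partner A, the 17.5 kcal/mol of electronic energy to distort partner B and the electronic interaction energy of -46.8 kcal/mol between them add up to the barrier of 20.4 kcal/mol in electronic energy above the separated molecules at B3LYP-D3(BJ)/def2-SVP in the gas phase.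

Now the medium. At B3LYP-D3(BJ)/def2-SVP, in electronic energy, the SMD (solvation model based on density) continuum model of toluene in place of the gas phase raises the barrier, counted from the separated molecules, by 1.5 kcal/mol. At B3LYP-D3(BJ)/def2-SVP, in electronic energy, the SMD (solvation model based on density) continuum model of acetonitrile in place of the gas phase raises the barrier, counted from the separated molecules, by 2.7 kcal/mol.

Between the two ends of the drawing stands a reaction energy that comes to -0.4 kcal/mol between the separate, relaxed molecules of the two sides, in enthalpy at ωB97M-V/def2-TZVP//B3LYP-D3(BJ)/def2-SVP in the gas phase.

The climb itself comes at the end of our board. Keeping the structures of the saddle point and of the minima on both sides as B3LYP-D3(BJ)/def2-SVP gave them, the barrier in enthalpy above the separated molecules in the gas phase is 16.0 kcal/mol at B3LYP-D3(BJ)/def2-SVP, 25.7 kcal/mol at B3LYP/6-31G(d), 21.2 kcal/mol at PBE0-D3(BJ)/def2-TZVP, 26.3 kcal/mol at ωB97X-D/6-311+G(d,p) and 26.8 kcal/mol at ωB97M-V/def2-TZVP. The blind forecast of 27.0 kcal/mol for the barrier in enthalpy above the separated molecules at ωB97M-V/def2-TZVP//B3LYP-D3(BJ)/def2-SVP in the gas phase proved 0.2 kcal/mol too high, which counts as a hit.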